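`CO[C:2](=[CH2:8])[O:6][CH2:4][C:3]#[C:5]C1OCCO1`

We have to make C8-C5 and break O6-C4 in `CO[C:2](=[CH2:8])[O:6][CH2:4][C:3]#[C:5]C1OCCO1>>CO[C:2]([CH2:8][C:5](C1OCCO1)=[C:3]=[CH2:4])=[O:6]`. Let us walk along the chain on the left. C2 carries a methoxy group, a double bond to the methylene carbon C8 and a single bond to O6. O6 is joined to the methylene carbon C4, C4 is joined to C3, and C3 is triple-bonded to C5, which bears the dioxolane ring. On the right, C8 is bonded to C5, C2 is the carbon of the ester group, and C5, C3 and C4 make up the allene. C2-O6 is drawn single on the left and double on the right, and C8-C2 double on the left and single on the right. C4-C3 is drawn single on the left and double on the right, and C3-C5 triple on the left and double on the right.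

The step drawn here, read from left to right, is a propargyl Claisen-type [3,3]-sigmatropic rearrangement to an allene.

At the saddle point the reacting atoms C8, C2, O6, C4, C3 and C5 form a ring of six atoms. That saddle point and the minima on both sides are optimised at B3LYP-D3(BJ)/def2-SVP, and each other level is a single point on those geometries. How high is the barrier? What does each further level give on these structures? And how far does each value stand from the one at the geometry's own level?

The level is B3LYP-D3(BJ)/def2-SVP in the gas phase, the energies are given in electronic energy and a barrier is counted from the reactant at its lowest located minimum, unless something else is named. The calculation gives a 21.5 kcal/mol barrier above the reactant at its lowest located minimum, in electronic energy at B3LYP-D3(BJ)/def2-SVP in the gas phase.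

Now the single points. We take the two levels with the same basis set, then the two with the same functional. The first of them brings a 25.9 kcal/mol barrier above the reactant at its lowest located minimum, in electronic energy at M06-2X/def2-TZVP//B3LYP-D3(BJ)/def2-SVP in the gas phase. The second brings a 20.8 kcal/mol barrier above the reactant at its lowest located minimum, in electronic energy at PBE0-D3(BJ)/def2-TZVP//B3LYP-D3(BJ)/def2-SVP in the gas phase. Next comes a 24.6 kcal/mol barrier above the reactant at its lowest located minimum, in electronic energy at ωB97X-D/6-311+G(d,p)//B3LYP-D3(BJ)/def2-SVP in the gas phase. The fourth single point yields a 25.9 kcal/mol barrier above the reactant at its lowest located minimum, in electronic energy at ωB97X-D/def2-SVP//B3LYP-D3(BJ)/def2-SVP in the gas phase.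

Now the reaction energies, in the same order. The step as drawn starts from a reaction energy that comes to -44.2 kcal/mol between the reactant and the product, each at its lowest located minimum, in electronic energy at B3LYP-D3(BJ)/def2-SVP in the gas phase. The first single point brings a reaction energy that comes to -39.8 kcal/mol between the reactant and the product, each at its lowest located minimum, in electronic energy at M06-2X/def2-TZVP//B3LYP-D3(BJ)/def2-SVP in the gas phase. The second brings a reaction energy that comes to -43.7 kcal/mol between the reactant and the product, each at its lowest located minimum, in electronic energy at PBE0-D3(BJ)/def2-TZVP//B3LYP-D3(BJ)/def2-SVP in the gas phase. Next comes a reaction energy that comes to -44.6 kcal/mol between the reactant and the product, each at its lowest located minimum, in electronic energy at ωB97X-D/6-311+G(d,p)//B3LYP-D3(BJ)/def2-SVP in the gas phase. The fourth single point yields a reaction energy that comes to -45.0 kcal/mol between the reactant and the product, each at its lowest located minimum, in electronic energy at ωB97X-D/def2-SVP//B3LYP-D3(BJ)/def2-SVP in the gas phase.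

That leaves the barriers set beside the one at the geometry's own level, and we go down the board once more. For the first single point, set against B3LYP-D3(BJ)/def2-SVP, M06-2X/def2-TZVP//B3LYP-D3(BJ)/def2-SVP raises the barrier, counted from the reactant at its lowest located minimum, by 4.4 kcal/mol; both barriers are in electronic energy in the gas phase. For the second, set against B3LYP-D3(BJ)/def2-SVP, PBE0-D3(BJ)/def2-TZVP//B3LYP-D3(BJ)/def2-SVP moves the barrier, counted from the reactant at its lowest located minimum, by 0.7 kcal/mol: the two values count as about the same; both barriers are in electronic energy in the gas phase. For the third, set against B3LYP-D3(BJ)/def2-SVP, ωB97X-D/6-311+G(d,p)//B3LYP-D3(BJ)/def2-SVP raises the barrier, counted from the reactant at its lowest located minimum, by 3.1 kcal/mol; both barriers are in electronic energy in the gas phase. And for the fourth, set against B3LYP-D3(BJ)/def2-SVP, ωB97X-D/def2-SVP//B3LYP-D3(BJ)/def2-SVP raises the barrier, counted from the reactant at its lowest located minimum, by 4.4 kcal/mol; both barriers are in electronic energy in the gas phase.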